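At the reactant end of the path, before any bond has started to change, stands the left side of this reaction: `C[C:6]1=[C:4](c2c(F)c(F)c(F)c(F)c2F)[O:5][C:1](=[O:10])[C:7]1=[O:8]>>C[C:6]([C:4](c1c(F)c(F)c(F)c(F)c1F)=[O:5])=[C:7]=[O:8].[C-:1]#[O+:10]`.

The step drawn here, read from left to right, is a loss of carbon monoxide from a furan-2,3-dione to an alpha-oxoketene.

What is the reactant? It is `C[C:6]1=[C:4](c2c(F)c(F)c(F)c(F)c2F)[O:5][C:1](=[O:10])[C:7]1=[O:8]`, a single molecule built on a five-membered ring. Going round that ring from the oxygen, the atoms run O5, C1, C7, C6, C4 and back to O5. C1 carries O10 as a carbonyl oxygen and C7 carries O8 in the same way, so the two carbonyl carbons are direct neighbours. C6 and C4 are joined by the one carbon-carbon double bond of the ring.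

What sits on the reacting atoms? C6 bears a methyl group. C4 bears a pentafluorophenyl group, with fluorine on all five free positions of that benzene ring, and C4 is also the carbon joined to the ring oxygen O5. C1 and C7 bear no further group: each has only its carbonyl oxygen and its two ring neighbours.

What stands at the other end? There are two molecules. One is the alpha-oxoketene `C[C:6](=[C:7]=[O:8])[C:4](=[O:5])c1c(F)c(F)c(F)c(F)c1F`, an open chain in which C6 still bears the methyl group and C4 still bears the pentafluorophenyl group. The ketene unit runs from C6 through C7 to O8, and C4 is now a ketone carbon with O5 as its oxygen. The other is carbon monoxide, `[C-:1]#[O+:10]`, made of C1 and O10 and drawn with a triple bond and formal charges on both atoms.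

Which bonds break? There are two: O5-C1 breaks and C1-C7 breaks. These are the two ring bonds at C1, and C1 departs with O10. No pair of atoms that stands apart in the reactant ends up bonded.

What happens to the atoms left behind? The drawn double bond moves along the opened chain. O5-C4 rises to a double bond, C7-C6 rises to a double bond, and C6-C4 drops to a single bond.

Where, between these two ends, does the saddle point of this step lie, and where does that place it among steps of its class?

Energies are electronic, at B3LYP-D3(BJ)/def2-SVP in the gas phase, counted from the minimum at the reactant end of the path; how far a bond has come means the share made of its change in Wiberg bond order between the path's two ends. The barrier comes to 31.4 kcal/mol, the reaction energy to +21.3 kcal/mol. The saddle point in numbers: O5-C1 2.12 Å (bond order 0.21) and C1-C7 2.09 Å (bond order 0.35).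

On the mean the two breaking bonds have come 70% of their way at the saddle point; the 158 steps of its class computed alike show a median of 69%, eight of ten between 65% and 74%: this step lies inside that span. Cut in two at their median reaction energy, +18.8 kcal/mol, these steps part so: the less uphill half has its saddle points at a median of 67%, the other half at 72%: in this class the bonds have come less far at the saddle points of the less uphill steps; this step is of the more uphill half. Three classes, computed alike and ordered by their median reaction energies, each with that median and, behind it, the median of how far the bonds have come at its saddle points: 223 steps of the kind a 1,3-dipolar cycloaddition of a nitrone to an alkyne: -43.3 kcal/mol, 31%; 32 steps of the kind a cycloreversion of a primary ozonide to a carbonyl oxide and a carbonyl compound: -10.1 kcal/mol, 54%; this step's own class, 158 steps: +18.8 kcal/mol, 69%.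

Of every 100 steps of this step's class 78 have the bond in O5-C1's place further along at the saddle point, 0 the one in C1-C7's place, and in 22 the two are level or no call can be made; in this step O5-C1 is the further along. A next step of this step's class has 5 points to allow for around the class's median: eight of ten or more of its steps keep within that; less far the less uphill that next step is.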